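What would you think first on seeing `COC/N=C(\C)C(C)C` beside `C=NC(C)(OC)C(C)C`? The forecaster thought of a methoxy group shifting from one carbon to another across an imine unit. Let us read the structures ourselves before we go on with that reasoning. With labels the reaction is `CC(C)/[C:3](C)=[N:6]/[CH2:5][O:4]C>>CC(C)[C:3](C)([N:6]=[CH2:5])[O:4]C`. In the reactant O4 is bonded to the methylene carbon C5, and C5 is bonded to N6. In the product O4 is bonded to C3, the carbon that carries a methyl and an isopropyl group. The bond C3-O4 forms and the bond C5-O4 breaks. C3-N6 drops to a single bond, and C5-N6 rises to a double bond. The reacting atoms C3, N6, C5 and O4 form a ring of four atoms at the transition state.

How did the reasoning go on? The forecaster judged a four-centre shift to be geometrically and orbitally unfavourable. It reasoned that a polarised migrating group would help, with negative charge on the oxygen and iminium-like character expected at the methylene carbon. The forecaster argued that the alkyl groups on C3 would stabilise positive character there. Breaking a carbon-oxygen single bond to what the forecaster mistook for an unactivated methylene carbon, in fact an aza-allylic N,O-acetal carbon, was expected to cost a great deal, so the forecaster expected a high barrier. On geometry, the forecaster reasoned that a tight ring of four would force the two partial carbon-oxygen bonds to similar lengths, and it expected the forming one to be slightly the shorter. The forecaster concluded that the transition state should be central.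

Now to the calculation, and you need the conventions before any number. On bond orders and charges: charges are IAO charges and bond orders are Wiberg bond orders in the IAO basis, at B3LYP-D3(BJ)/def2-SVP on the data set's geometries. What does the ring look like at the saddle point? The calculation gives lengths of 2.13 Å for C3-O4 and 2.04 Å for C5-O4 at the transition state. It does not bear out the guess that the forming bond would be the shorter. For the same two bonds it gives a C3-O4 bond order of 0.37 and a C5-O4 bond order of 0.42. On the two bonds to nitrogen it gives a C3-N6 bond order of 1.35 and a C5-N6 bond order of 1.49. Where does the charge sit? The calculation puts a charge of -0.52 e on O4, a charge of 0.33 e on C3 and a charge of 0.03 e on C5. On how far the pair has changed: the two forming and breaking bonds have made 48% of their change in bond order on average.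

How high is the barrier? A word on the energies: barriers are counted from the reactant as the data set optimised it on its own; unless something else is named they are given in electronic energy, in the gas phase, at B3LYP-D3/TZVP. Bond orders and charges are ours, at B3LYP-D3(BJ)/def2-SVP on the geometries of the RGD1 data set; the energies are that set's own, at B3LYP-D3/TZVP; the set assigned the saddle point to this reaction with a trained classifier, and it reports no path followed from it at a DFT level. The calculation gives a barrier of 58.1 kcal/mol in electronic energy at B3LYP-D3/TZVP in the gas phase (above the reactant as the data set optimised it on its own). For the step as a whole it gives a reaction energy of 3.7 kcal/mol in electronic energy at B3LYP-D3/TZVP in the gas phase (between the molecules of the two sides, each as the data set optimised it on its own). For the way back it gives a 54.4 kcal/mol reverse barrier in electronic energy at B3LYP-D3/TZVP in the gas phase (above the product as the data set optimised it on its own).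

Now take the items one at a time. On the barrier: the blind forecast of 39.0 kcal/mol for the barrier in electronic energy at B3LYP-D3/TZVP in the gas phase (above the reactant as the data set optimised it on its own) was 19.1 kcal/mol too low. On the forming bond: the blind forecast of 1.95 Å for C3-O4 at the transition state was 0.18 Å too short. On the breaking bond: the forecast of 2.02 Å for C5-O4 was 0.02 Å too short, which counts as a hit. On the position of the saddle point: the blind forecast that the transition state would be central holds: the saddle point is central.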